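Let me start with the bonds that have to be made, which you read off `C/[N+:3]([CH2-:6])=[CH:8]/[C:7](C)=O.C1CC1[CH:9]=[CH2:2]>>C[N:3]1[CH2:6][C@H:9](C2CC2)[CH2:2][C@@H:8]1[C:7](C)=O` from left to right: C8-C2 and C6-C9. Nothing is drawn as breaking outright, but C2-C9 and N3-C8 each drop to a single bond.

You can trace the atoms yourself. In `C/[N+:3]([CH2-:6])=[CH:8]/[C:7](C)=O`, C6 is the methylene end, N3 carries the methyl group, and C8 carries the carbonyl carbon C7. In `C1CC1[CH:9]=[CH2:2]`, C9 carries the cyclopropyl group and C2 is the other methylene end. What ring do you get in the product? Walk round it: N3, C6, C9, C2, C8 and back to N3, a five-membered ring. C8 and C9 are drawn as stereocentres there.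

As drawn, from left to right, this step is a 1,3-dipolar cycloaddition of an azomethine ylide to an alkene.

Where does the geometry come from? The saddle point and the minima on both sides were optimised at B3LYP-D3(BJ)/def2-SVP. The saddle point is exo, with cyclopropyl as the reference group, and has the C7 carbonyl group s-cis to the reacting N3-C8 double bond. Every other level you meet here is a single point on those geometries. Two questions are open. How high is the barrier to this saddle point? And how far does that number differ from level to level?

Here the level is B3LYP-D3(BJ)/def2-SVP in the gas phase, energies are told in electronic energy and a barrier is measured from the separated molecules, save where something else is named. Take the shifts before the barriers, beginning with the dispersion term. At B3LYP-D3(BJ)/def2-SVP, in electronic energy, the D3(BJ) dispersion term lowers the barrier, counted from the separated molecules, by 10.0 kcal/mol. And the other shift? From B3LYP-D3(BJ)/def2-SVP to ωB97X-D/6-311+G(d,p)//B3LYP-D3(BJ)/def2-SVP the barrier, counted from the separated molecules, rises by 3.6 kcal/mol; both barriers are in electronic energy in the gas phase.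

Now for the barriers themselves, with the geometry's own level at the head and the other two in the same order as their shifts. On the geometries optimised at B3LYP-D3(BJ)/def2-SVP, the saddle point's and those of the minima on both sides, the barrier in electronic energy above the separated molecules in the gas phase comes to 2.2 kcal/mol at B3LYP-D3(BJ)/def2-SVP, 12.2 kcal/mol at B3LYP/def2-SVP and 5.8 kcal/mol at ωB97X-D/6-311+G(d,p).

And what about the whole step, from the separate molecules to the product? Start again at the geometry's own level, where the calculation gives a reaction energy of -49.7 kcal/mol at B3LYP-D3(BJ)/def2-SVP in the gas phase, in electronic energy, between the separate, relaxed molecules of the two sides. Beside it stands a reaction energy of -39.9 kcal/mol at B3LYP/def2-SVP//B3LYP-D3(BJ)/def2-SVP in the gas phase, in electronic energy, between the separate, relaxed molecules of the two sides. The third entry for you to note is a reaction energy of -56.8 kcal/mol at ωB97X-D/6-311+G(d,p)//B3LYP-D3(BJ)/def2-SVP in the gas phase, in electronic energy, between the separate, relaxed molecules of the two sides.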